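What did the forecaster have in hand, and what was missing? It had the drawn structures, the list of bonds that change, the method and the medium. It had no energy, no length and no bond order from the calculation. The reaction as drawn is `C[C:1]([CH:7]=[CH2:9])=[CH2:6].CN1C(=O)[CH:5]=[CH:4]C1=O>>CN1C(=O)[C@@H:5]2[CH2:9][CH:7]=[C:1](C)[CH2:6][C@@H:4]2C1=O`. To fix the names, partner A is `[CH2:9]=[CH:7][C:1](=[CH2:6])C`, which bears C1, C6, C7 and C9, and partner B is `CN1C(=O)[CH:5]=[CH:4]C1=O`, which bears C4 and C5. Two new bonds appear in the drawing, C9-C5 and C6-C4, and the reacting atoms close a ring of six atoms in an endo arrangement. The methyl group stands on C1, and C1 is joined to C6.

How did the forecaster get from that to its guesses? The forecaster reasoned that the methyl group would be a weak donor on partner A. It reasoned that the two carbonyl groups would make the alkene of partner B a good acceptor, so that the barrier should come out on the modest side for a cycloaddition. The forecaster thought that partner B, being symmetric, should offer both of its ends alike, and that any unevenness would come from the methyl group alone. It reasoned that C6 would carry a bit more electron density than C9, so that C6-C4 should be the slightly shorter of the two new bonds at the saddle point. The forecaster expected both new bonds to be long there, and it concluded that the transition state would be early.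

What has to be known first is whether the stationary point is a true saddle point. The optimised structure has a single imaginary frequency of 412i cm-1, and the path has a single stage.

How long are the two new bonds there? Take the bond at the unsubstituted end of partner A. The geometry shows C9-C5 measuring 2.32 Å at the transition state. The forecast of 2.28 Å for C9-C5 is 0.04 Å shorter than the calculated value and counts as a hit. Now the bond at the end next to the methyl-bearing carbon. Here the saddle point has C6-C4 measuring 2.26 Å at the transition state. As to this second distance, the forecast of 2.24 Å for C6-C4 is 0.02 Å shorter than the calculated value and counts as a hit. For scale, the finished ring shows C9-C5 measuring 1.55 Å at the product end of the path and C6-C4 measuring 1.54 Å.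

A length alone does not say how much bonding there is, so a measure of bonding is needed, and its definition comes with it: charges are IAO charges and bond orders are Wiberg bond orders in the IAO basis, at B3LYP-D3(BJ)/def2-SVP. By that measure C9-C5 has covered 29% of the way to its product bond order at the transition state, and C6-C4 has covered 32% of the way to its product bond order. How do the two stand relative to each other? C6-C4 and C9-C5 are about equally far along at the transition state. On average the two forming bonds stand at 30% of their change in bond order at the transition state. On the position of the saddle point along the path, the blind forecast that the transition state would be early holds: this is an early transition state.

How much charge passes between the two molecules? In the computed populations partner A has given up 0.16 e of charge at the transition state.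

What remains is the height of the climb, and a height means nothing until its convention is fixed: barriers are counted from the separated molecules; unless something else is named they are given in electronic energy, in the gas phase, at ωB97M-V/def2-TZVP//B3LYP-D3(BJ)/def2-SVP. What does the climb consist of at the level of the geometry? The 19.0 kcal/mol of electronic energy to distort partner A, the 7.3 kcal/mol of electronic energy to distort partner B and the electronic interaction energy of -22.3 kcal/mol between them add up to the barrier of 4.0 kcal/mol in electronic energy above the separated molecules at B3LYP-D3(BJ)/def2-SVP in the gas phase. With the energies refined on that same geometry, the calculation arrives at an 11.2 kcal/mol barrier in electronic energy above the separated molecules at ωB97M-V/def2-TZVP//B3LYP-D3(BJ)/def2-SVP in the gas phase. Set against that number, the blind forecast of 15.5 kcal/mol for the barrier in electronic energy above the separated molecules at ωB97M-V/def2-TZVP//B3LYP-D3(BJ)/def2-SVP in the gas phase lies 4.3 kcal/mol over the calculated value.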